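What can be said from `O=C1/C(=C/c2ccc(Cl)cc2Cl)SC(=S)N1CC[C:7](=O)[O-:1].C[CH2:8][Br:2]>>C[CH2:8][O:1][C:7](=O)CCN1C(=O)/C(=C/c2ccc(Cl)cc2Cl)SC1=S.[Br-:2]` alone? The forecaster reasoned that O1 of the carboxylate would attack C8 of the bromoethane from the back and expel bromide in one concerted step.

As drawn, from left to right, this step is a displacement of halide from an alkyl halide by a carboxylate.

The drawing fixes the atoms involved: O1-C8 forms and C8-Br2 breaks. The substrate bears a formal negative charge on O1, and the bromoethane is neutral. C8 carries Br2 and a methyl group. Two methylene groups lie between C7 and the ring nitrogen. In the product, O1 is bonded to both C7 and C8, and bromide stands apart. The drawing leaves open the height of the barrier and the lengths of the two bonds at the transition state.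

How high should the barrier be? The forecaster reasoned that a delocalised carboxylate would be a fairly weak nucleophile. It reasoned that bromide would be a good leaving group. The forecaster judged that two methylene groups would leave the ring with little electronic effect on the nucleophile. The methyl group on C8 should add somewhat to the barrier.

And how long should the two bonds be at the transition state? The forecaster argued that forming the ester should be clearly exothermic. It concluded that the transition state should be somewhat early. C8-Br2 would be stretched beyond its normal length, and O1-C8 would stay long.

Now the energy: here the level is OrbMol v2 in the gas phase, energies are told in electronic energy and a barrier is measured from the complex of the two partners, save where something else is named. The neural network potential OrbMol v2 was trained to reproduce ωB97M-V/def2-TZVPD; only one starting conformer was followed. For this step the calculation gives a barrier of 17.9 kcal/mol. The blind forecast of 17.0 kcal/mol for the barrier lies 0.9 kcal/mol under the calculated value and counts as a hit.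

What has to be known next is the state of the bonds at the saddle point. The bond orders are of Wiberg's kind from GFN2-xTB and the charges are GFN2-xTB charges, on the potential's geometries. The two bonds that change as drawn carry a bond order of 0.31 for O1-C8 at the transition state and a bond order of 0.51 for C8-Br2. Beside them comes a bond order of 1.43 for C7-O1. And the charge? The substrate has given up charge at the transition state, and the bromoethane has taken up charge at the transition state.

That leaves the lengths. What does the bond to bromine measure? The calculation has C8-Br2 at 1.98 Å at the reactant end of the path and C8-Br2 at 2.47 Å at the transition state. The forecast of 2.36 Å for C8-Br2 is 0.11 Å shorter than the calculated value and counts as a hit. The forming bond is the remaining question. The optimised structures show O1-C8 at 1.47 Å at the product end of the path and O1-C8 at 2.06 Å at the transition state. The forecast of 2.00 Å for O1-C8 is 0.06 Å shorter than the calculated value and counts as a hit.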